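A: The step as drawn: `CS[C:9](=[S:3])[O:4][C:7]1(C#N)CCC[CH2:8]1>>CS[C:9]([SH:3])=[O:4].N#C[C:7]1=[CH:8]CCC1`. C7 is a ring carbon that bears the cyano group and O4. C8, its neighbour in the ring, bears H8. O4 is bonded to C9, which also carries a methylsulfanyl group and the doubly bonded S3. The ring as drawn has five carbons.

B: What has to change?

A: H8-C8 and C7-O4 break, and H8-S3 forms. C8-C7 rises to a double bond, O4-C9 rises to a double bond, and C9-S3 drops to a single bond. At the transition state, H8, S3, C9, O4, C7 and C8 form a ring of six atoms.

A: The step drawn here, read from left to right, is a Chugaev elimination.

B: Then the open questions. How high is the barrier, and does one number serve? What happens to it when the kind of energy, the level or the medium changes?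

A: We need a convention. The level is ωB97M-V/def2-TZVP//B3LYP-D3(BJ)/def2-SVP in the gas phase, the energies are given in electronic energy and a barrier is counted from the reactant at its lowest located minimum, unless something else is named.

B: And the barrier on that footing?

A: The step has a barrier of 35.4 kcal/mol above the reactant at its lowest located minimum, in electronic energy at ωB97M-V/def2-TZVP//B3LYP-D3(BJ)/def2-SVP in the gas phase.

B: Now add the vibrations.

A: The calculation then has a barrier of 32.2 kcal/mol above the reactant at its lowest located minimum, in electronic energy with zero-point energy at ωB97M-V/def2-TZVP//B3LYP-D3(BJ)/def2-SVP in the gas phase.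

B: Enthalpy?

A: Next comes a barrier of 32.0 kcal/mol above the reactant at its lowest located minimum, in enthalpy at ωB97M-V/def2-TZVP//B3LYP-D3(BJ)/def2-SVP in the gas phase.

B: What is the free energy of activation, strictly?

A: The free energy of activation is the free-energy difference between the saddle point and the reactant at a stated temperature and standard state. Here the step has a barrier of 32.4 kcal/mol above the reactant at its lowest located minimum, in free energy (harmonic, 1 atm) at ωB97M-V/def2-TZVP//B3LYP-D3(BJ)/def2-SVP in the gas phase.

B: And the treatment of the low modes?

A: That treatment gives a barrier of 32.3 kcal/mol above the reactant at its lowest located minimum, in free energy (low modes after Grimme, 1 atm) at ωB97M-V/def2-TZVP//B3LYP-D3(BJ)/def2-SVP in the gas phase.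

B: The standard state?

A: The other standard state gives a barrier of 32.4 kcal/mol above the reactant at its lowest located minimum, in free energy (harmonic, 1 M) at ωB97M-V/def2-TZVP//B3LYP-D3(BJ)/def2-SVP in the gas phase, and with the low modes treated as before it gives a barrier of 32.3 kcal/mol above the reactant at its lowest located minimum, in free energy (low modes after Grimme, 1 M) at ωB97M-V/def2-TZVP//B3LYP-D3(BJ)/def2-SVP in the gas phase.

B: How does this look at the geometry's own level?

A: At B3LYP-D3(BJ)/def2-SVP in the gas phase, free energy (harmonic, 1 atm) in place of electronic energy lowers the barrier, counted from the reactant at its lowest located minimum, by 3.0 kcal/mol.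

B: Now keep the geometries and change the functional.

A: The barrier in electronic energy above the reactant at its lowest located minimum in the gas phase, always with the saddle point and the minima on both sides as optimised at B3LYP-D3(BJ)/def2-SVP, comes to 26.5 kcal/mol at B3LYP-D3(BJ)/def2-SVP, 36.8 kcal/mol at M06-2X/def2-TZVP, 31.7 kcal/mol at ωB97X-D/6-311+G(d,p), 32.8 kcal/mol at ωB97X-D/def2-TZVP and 35.4 kcal/mol at ωB97M-V/def2-TZVP.

B: Against the geometry's own level?

A: In electronic energy in the gas phase, the change from B3LYP-D3(BJ)/def2-SVP to M06-2X/def2-TZVP//B3LYP-D3(BJ)/def2-SVP raises the barrier, counted from the reactant at its lowest located minimum, by 10.3 kcal/mol. Next, in electronic energy in the gas phase, the change from B3LYP-D3(BJ)/def2-SVP to ωB97X-D/def2-TZVP//B3LYP-D3(BJ)/def2-SVP raises the barrier, counted from the reactant at its lowest located minimum, by 6.3 kcal/mol. Then, in electronic energy in the gas phase, the change from B3LYP-D3(BJ)/def2-SVP to ωB97X-D/6-311+G(d,p)//B3LYP-D3(BJ)/def2-SVP raises the barrier, counted from the reactant at its lowest located minimum, by 5.2 kcal/mol.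

B: And a continuum medium?

A: The barrier, counted from the reactant at its lowest located minimum, moves by 0.7 kcal/mol on the way from the gas phase into a conductor-like polarizable continuum model of acetonitrile, at B3LYP-D3(BJ)/def2-SVP, in electronic energy: the two values count as about the same, and the barrier, counted from the reactant at its lowest located minimum, moves by 0.9 kcal/mol on the way from the gas phase into the SMD (solvation model based on density) continuum model of acetonitrile, at B3LYP-D3(BJ)/def2-SVP, in electronic energy: the two values count as about the same. For the second solvent, the barrier, counted from the reactant at its lowest located minimum, moves by 0.4 kcal/mol on the way from the gas phase into a conductor-like polarizable continuum model of toluene, at B3LYP-D3(BJ)/def2-SVP, in electronic energy: the two values count as about the same, and the barrier, counted from the reactant at its lowest located minimum, moves by 0.5 kcal/mol on the way from the gas phase into the SMD (solvation model based on density) continuum model of toluene, at B3LYP-D3(BJ)/def2-SVP, in electronic energy: the two values count as about the same.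

B: Where does the step lead?

A: The step has a reaction energy that comes to -2.6 kcal/mol between the minima at the two ends of the path, in electronic energy at ωB97M-V/def2-TZVP//B3LYP-D3(BJ)/def2-SVP in the gas phase. It also has a reaction energy that comes to -5.1 kcal/mol between the minima at the two ends of the path, in electronic energy at B3LYP-D3(BJ)/def2-SVP in the gas phase.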